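Look at the structures as drawn, and at what sits on the reacting atoms: `O=[C:2]=[CH2:4].CCO[CH:1]=[CH2:7]>>CCO[C@@H:1]1[C:2](=O)[CH2:4][CH2:7]1`. As drawn, from left to right, this step is a [2+2] cycloaddition of a ketene with an alkene to a cyclobutanone. On the left you have the ketene `[CH2:4]=[C:2]=O`: C2 carries the oxygen of the carbonyl group and is doubly bonded to C4, a methylene end. Beside it stands ethyl vinyl ether, `[CH2:7]=[CH:1]OCC`: C1 bears the ethoxy group through its oxygen, plus one hydrogen, and is doubly bonded to C7, again a methylene end. And on the right? One molecule, `CCO[C@H:1]1[CH2:7][CH2:4][C:2]1=O`, a cyclobutanone whose ring carbon next to the carbonyl group bears the ethoxy group. What is new there? C4-C7 forms, and C2-C1 forms. What is gone? C4-C2 drops to a single bond, and C1-C7 drops to a single bond. C1 is a stereocentre in the product, drawn as one enantiomer. By reaction energy is meant the difference between the separate, relaxed molecules of the two sides; the energies are electronic, in the gas phase; one set of geometries, optimised at B3LYP-D3(BJ)/def2-SVP, serves both levels. For this step the calculation gives a reaction energy of -17.2 kcal/mol at B3LYP/def2-SVP and of -21.1 kcal/mol at B3LYP-D3(BJ)/def2-SVP; the shift is -3.9 kcal/mol. Within the class, over 85 counted steps, the shift has its median at -6.2 kcal/mol; -7.5 kcal/mol to -5.0 kcal/mol holds eight of ten; this step is among those counted and lies over that span. With a further step of this class in hand, the class's rule gives that step's reaction energy at B3LYP-D3(BJ)/def2-SVP as the one at B3LYP/def2-SVP less 6.2 kcal/mol; 1.3 kcal/mol is the margin, as far as that span reaches from the median; the margin is on the shift between the two levels alone, not on how accurate either level is. For this step the rule yields -17.2 kcal/mol less 6.2 kcal/mol, that is -23.4 kcal/mol; the value computed at B3LYP-D3(BJ)/def2-SVP is -21.1 kcal/mol; the two values lie 2.3 kcal/mol apart, outside the margin.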